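`N#C[C@H:9]1[C:4](=O)[CH:8]=[C:7]1OC(F)(F)F`

The reactant is a four-membered ring with a different substituent pattern at each carbon. C9 bears a cyano group and one hydrogen, and it is bonded to the carbonyl carbon C4. Its other ring neighbour, C7, bears a trifluoromethoxy group and is double-bonded to C8, which carries one hydrogen and closes the ring at C4. The reaction as drawn is `N#C[C@H:9]1[C:4](=O)[CH:8]=[C:7]1OC(F)(F)F>>N#C/[CH:9]=[C:7](\OC(F)(F)F)[CH:8]=[C:4]=O`. As drawn, from left to right, this step is an electrocyclic ring opening of a cyclobutenone to a vinylketene.

Setting the two sides against each other shows what must change. C4-C9 breaks, so the ring opens. C4-C8 rises to a double bond, and C7-C9 rises to a double bond. C8-C7 drops to a single bond. The cyano group stays on C9, and the trifluoromethoxy group stays on C7.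

The saddle point of this step and the minima on both sides were optimised at B3LYP-D3(BJ)/def2-SVP in the gas phase. Every other level named here is a single point on those geometries. How high does the saddle point stand above the reactant, and how far does that number differ from level to level? What does the reaction energy come to at each level?

Barriers are counted from the reactant at its lowest located minimum; unless something else is named they are given in electronic energy, in the gas phase, at B3LYP-D3(BJ)/def2-SVP. The calculation finds a barrier in electronic energy above the reactant at its lowest located minimum at B3LYP-D3(BJ)/def2-SVP in the gas phase that comes to 15.3 kcal/mol. Taking the functionals in turn, next comes a barrier in electronic energy above the reactant at its lowest located minimum at B3LYP/def2-SVP//B3LYP-D3(BJ)/def2-SVP in the gas phase that comes to 15.8 kcal/mol. Taking the basis sets in turn, the step has a barrier in electronic energy above the reactant at its lowest located minimum at B3LYP-D3(BJ)/6-31G(d)//B3LYP-D3(BJ)/def2-SVP in the gas phase that comes to 15.3 kcal/mol.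

Now the reaction energies, in the same order of levels. The ring opening has a reaction energy of -7.8 kcal/mol in electronic energy between the separate, relaxed molecules of the two sides at B3LYP-D3(BJ)/def2-SVP in the gas phase. Next comes a reaction energy of -7.0 kcal/mol in electronic energy between the separate, relaxed molecules of the two sides at B3LYP/def2-SVP//B3LYP-D3(BJ)/def2-SVP in the gas phase. The remaining single point yields a reaction energy of -6.9 kcal/mol in electronic energy between the separate, relaxed molecules of the two sides at B3LYP-D3(BJ)/6-31G(d)//B3LYP-D3(BJ)/def2-SVP in the gas phase.

How far does each barrier stand from that of the level at which the geometry was found? At B3LYP-D3(BJ)/def2-SVP, in electronic energy, the D3(BJ) dispersion term moves the barrier, counted from the reactant at its lowest located minimum, by 0.5 kcal/mol, which counts as about the same. For the basis sets, going from B3LYP-D3(BJ)/def2-SVP to B3LYP-D3(BJ)/6-31G(d)//B3LYP-D3(BJ)/def2-SVP, in electronic energy in the gas phase, moves the barrier, counted from the reactant at its lowest located minimum, by 0.1 kcal/mol, which counts as about the same.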